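`FC(F)(F)[C:3]#[N+:1][O-:9].C[C:7]1=[CH:8]CCCC1=O`

Which bonds change in this step, and what do its computed values say about a further step of its class? The bonds to make are C3-C8 and O9-C7, as the reaction drawn in full has them: `FC(F)(F)[C:3]#[N+:1][O-:9].C[C:7]1=[CH:8]CCCC1=O>>C[C@@:7]12C(=O)CCC[C@@H:8]1[C:3](C(F)(F)F)=[N:1][O:9]2`. The step drawn here, read from left to right, is a 1,3-dipolar cycloaddition of a nitrile oxide to an alkene.

The nitrile oxide `[O-:9][N+:1]#[C:3]C(F)(F)F` is an open chain of three reacting atoms. C3 carries the trifluoromethyl group and stands in a triple bond to N1; N1 carries a formal positive charge, and O9, bonded to N1, a formal negative charge. The alkene `C[C:7]1=[CH:8]CCCC1=O` is a cyclic ketone with a six-membered ring, and C7 and C8 are ring atoms joined by a double bond. C7 carries a methyl group and is bonded to the carbonyl carbon; C8 carries one hydrogen and is bonded to a ring methylene group.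

The product `C[C@:7]12[O:9][N:1]=[C:3](C(F)(F)F)[C@H:8]1CCCC2=O` has two rings that share the C8-C7 bond: a new five-membered ring of C3, N1, O9, C7 and C8, and the six-membered ring of the ketone. C8-C7 drops to a single bond. C3-N1, triple in the nitrile oxide, is drawn double in the product, and the product carries no formal charge. At C7 stand the methyl group, the carbonyl carbon, C8 and O9; at C8 stand the hydrogen, the ring methylene group, C7 and C3. C3 keeps the trifluoromethyl group. C7 and C8 are both drawn with a defined configuration.

By reaction energy is meant the difference between the separate, relaxed molecules of the two sides; all energies are electronic energies in the gas phase; only the level of the energy changes: the geometries are those of B3LYP-D3(BJ)/def2-SVP. At M06-2X/def2-TZVP this step's reaction energy is -48.4 kcal/mol; at ωB97M-V/def2-TZVP it is -52.2 kcal/mol; that is a shift of -3.8 kcal/mol. Within the class, over 1,539 counted steps, the same change of level shifts the reaction energy by -4.3 kcal/mol in the median, by -5.1 kcal/mol to -3.3 kcal/mol in eight of ten; among those counted, this step lies inside that span. On a further step of the class, take 4.3 kcal/mol off the value at M06-2X/def2-TZVP, and the result estimates its reaction energy at ωB97M-V/def2-TZVP, give or take 1.0 kcal/mol (how far the span above reaches from its median); such a margin covers the move from one level to the other and says nothing of the error left at the second. On this step: -48.4 kcal/mol less 4.3 kcal/mol gives -52.7 kcal/mol; the calculation at ωB97M-V/def2-TZVP has -52.2 kcal/mol, 0.5 kcal/mol away, inside the margin.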